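Student: How high is the barrier of this rearrangement, and how does the number depend on the level of theory at which it is quoted?

Tutor: Begin with the bonds. In `N#CC/[CH:1]=[CH:7]/[O:6][CH2:3][CH:2]=[CH2:5]` one new bond, C1-C5, forms between the two carbon ends of the chain, and one bond, O6-C3, breaks. The bonds in between are redrawn. C7-O6 rises to a double bond, and C3-C2 rises to a double bond. C1-C7 drops to a single bond, and C2-C5 drops to a single bond. What comes out is the aldehyde `N#CC[C@H:1]([CH2:5][CH:2]=[CH2:3])[CH:7]=[O:6]`, in which C1 now carries the allyl group, the formyl group and the methylene group that bears the cyano group. At the saddle point the reacting atoms form a ring of six atoms, and its shape is a chair.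

The saddle point and the minima on both sides were optimised at B3LYP-D3(BJ)/def2-SVP, and every other level is a single point on those geometries. Before any energy, the convention: what follows is electronic energy at B3LYP-D3(BJ)/def2-SVP in the gas phase wherever nothing else is named, with each barrier counted from the reactant at its lowest located minimum. How high is the climb at the geometry's own level? The optimised structures lead to a barrier of 27.4 kcal/mol in electronic energy above the reactant at its lowest located minimum at B3LYP-D3(BJ)/def2-SVP in the gas phase. What does the product side give? The answer is a -18.2 kcal/mol reaction energy in electronic energy between the separate, relaxed molecules of the two sides at B3LYP-D3(BJ)/def2-SVP in the gas phase.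

Now the same functional name with two other basis sets. For the Pople basis, in electronic energy in the gas phase, the change from B3LYP-D3(BJ)/def2-SVP to B3LYP-D3(BJ)/6-31G(d)//B3LYP-D3(BJ)/def2-SVP lowers the barrier, counted from the reactant at its lowest located minimum, by 2.2 kcal/mol. For the triple-zeta basis, in electronic energy in the gas phase, the change from B3LYP-D3(BJ)/def2-SVP to B3LYP-D3(BJ)/def2-TZVP//B3LYP-D3(BJ)/def2-SVP lowers the barrier, counted from the reactant at its lowest located minimum, by 1.5 kcal/mol.

Next comes another functional name with the geometry's own basis set: in electronic energy in the gas phase, the change from B3LYP-D3(BJ)/def2-SVP to PBE0-D3(BJ)/def2-SVP//B3LYP-D3(BJ)/def2-SVP raises the barrier, counted from the reactant at its lowest located minimum, by 2.7 kcal/mol.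

Two range-separated levels remain. For one of them, in electronic energy in the gas phase, the change from B3LYP-D3(BJ)/def2-SVP to ωB97M-V/def2-TZVP//B3LYP-D3(BJ)/def2-SVP raises the barrier, counted from the reactant at its lowest located minimum, by 4.9 kcal/mol. For the other, in electronic energy in the gas phase, the change from B3LYP-D3(BJ)/def2-SVP to ωB97X-D/def2-TZVP//B3LYP-D3(BJ)/def2-SVP raises the barrier, counted from the reactant at its lowest located minimum, by 5.3 kcal/mol.

What do the barriers themselves come to, side by side? Set in one line, on the geometries optimised at B3LYP-D3(BJ)/def2-SVP, the saddle point's and those of the minima on both sides, the barrier in electronic energy above the reactant at its lowest located minimum in the gas phase comes to 27.4 kcal/mol at B3LYP-D3(BJ)/def2-SVP, 25.2 kcal/mol at B3LYP-D3(BJ)/6-31G(d), 25.8 kcal/mol at B3LYP-D3(BJ)/def2-TZVP, 30.1 kcal/mol at PBE0-D3(BJ)/def2-SVP, 32.3 kcal/mol at ωB97M-V/def2-TZVP and 32.6 kcal/mol at ωB97X-D/def2-TZVP.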